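`CC(C)(N)[N:7]=[C:9]=O.C[CH3:5]`

The bonds to be made and broken join the named atoms C5, C9, N7 and H5, as drawn here: `CC(C)(N)[N:7]=[C:9]=O.C[CH3:5]>>CC(C)(N)[NH:7][C:9](=O)[CH2:5]C`. The class of this step gathers steps that start from two molecules, drawn from a public data set and recomputed at one level, in each of which, as here, a carbon-carbon bond forms, a hydrogen-nitrogen bond forms, a carbon-hydrogen bond breaks and a carbon-nitrogen double bond becomes a single bond. The sorting looks at the changing bonds and at which of them share an atom, at nothing beyond in the molecules; the members hold up to 10 non-hydrogen atoms.

What are the two molecules? One is an isocyanate, `CC(C)(N)[N:7]=[C:9]=O`. N7 is double-bonded to C9, and C9 is double-bonded to an oxygen atom. N7 also bears a saturated carbon that carries two methyl groups and an amino group. The other molecule is ethane, `C[CH3:5]`, with two methyl groups joined by one carbon-carbon bond. The label picks out one of its carbons as C5, and one of the three hydrogens on that carbon is called H5. Besides H5, C5 bears two further hydrogens and the remaining methyl group.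

Which bonds change at these atoms? C5-H5 breaks. C5-C9 forms, joining the ethane carbon to the carbon of the isocyanate that lies between nitrogen and oxygen. N7-H5 forms, and N7-C9 drops to a single bond, all in the same step. At the saddle point the reacting atoms form a ring of four atoms: C5, C9, N7 and H5.

What is new in the product? The product, `C[CH2:5][C:9](=O)[NH:7]C(C)(C)N`, is an amide. C9 is now a carbonyl carbon bearing an ethyl group through C5, and N7 now bears the former H5.

B3LYP-D3(BJ)/def2-SVP for energies, geometries and harmonic frequencies alike, ideal gases at 298.15 K and 1 atm each; in this class two molecules meet at the saddle point, and barriers count from the separated molecules. A Gibbs free energy of activation adds to the electronic barrier the changes in zero-point energy, thermal enthalpy and, times minus the temperature, entropy. In electronic energy the barrier is 65.9 kcal/mol, in free energy 74.6 kcal/mol: this step's correction comes to +8.7 kcal/mol. Taken alone the entropy term amounts to +11.6 kcal/mol; joining two freely moving molecules into one unit at the saddle point trades translation and rotation for vibration. 75 steps counted for the class: a median correction of +9.0 kcal/mol, four in five between +7.4 kcal/mol and +11.2 kcal/mol; this step's correction lies inside that range. An estimate for a further step of the class: its electronic barrier and 9.0 kcal/mol on top, give or take 2.2 kcal/mol; at least four counted steps in five bear that out. 65.9 kcal/mol plus 9.0 kcal/mol makes 74.9 kcal/mol; computed: 74.6 kcal/mol; the gap, 0.3 kcal/mol, lies inside the margin.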